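What can you say about this barrier before anything is computed for this molecule? Start where you have to start, with the drawings. The one reactant is `[H]/[C-:1]=[N+:9](\N)C(=C)C`. Look at C1: it carries one hydrogen and a formal negative charge, and it is drawn with a double bond to N9, which carries the formal positive charge. N9 also holds an amino group and an isopropenyl group. The other reactant is methane, `[CH4:4]`, with C4 as its carbon and H4 as one of its four hydrogens.

Now look at the product, `C=C(C)[N:9](N)[CH2:1][CH3:4]`. What has happened to C1? It has picked up both pieces of a carbon-hydrogen bond of methane. C1-H4 forms, C1-C4 forms, and C4-H4 breaks. In the drawing C1-N9 drops to a single bond, and the formal charges are gone. The atoms C1, C4 and H4 make a ring of three at the transition state, and C1-N9 lies outside that ring. The amino group and the isopropenyl group on N9 are drawn the same on both sides of the arrow.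

How high is the climb for this case itself? A word on conventions comes next: unless something else is named, an energy here is an electronic energy at ωB97M-V/def2-TZVP on geometries from B3LYP-D3(BJ)/def2-SVP in the gas phase, and a barrier is counted from the complex of the two partners. For this insertion the calculation finds a barrier of 30.2 kcal/mol in electronic energy above the complex of the two partners at ωB97M-V/def2-TZVP//B3LYP-D3(BJ)/def2-SVP in the gas phase. And what lies on the product side? There you have a reaction energy of -51.9 kcal/mol in electronic energy between the minima at the two ends of the path at ωB97M-V/def2-TZVP//B3LYP-D3(BJ)/def2-SVP in the gas phase.

Now go back to the opening question and pretend you had no such result. What do you have to lean on? You have a set of related reactions.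

What makes these reactions one class: C1-H4 and C1-C4 form, C4-H4 breaks, and C1-N9 changes its bond order; two reactant molecules; the RGD1 data set, computed anew at B3LYP-D3(BJ)/def2-SVP. Nothing else is shared by rule. The numbers of the class are counted over 36 of the reactions of this class from the RGD1 data set that we have computed anew, each with a path of our own that joins its two ends.

Where does the middle of that set lie? The anchor is a median barrier of the class of 29.7 kcal/mol in electronic energy above the complex of the two partners. Toward the upper end of the spread stands a 90th-percentile barrier of the class of 39.7 kcal/mol. What does that give for our molecule? Here the class card's estimate of 29.7 kcal/mol for the barrier in electronic energy above the complex of the two partners at ωB97M-V/def2-TZVP//B3LYP-D3(BJ)/def2-SVP in the gas phase, made without this reaction, came out 0.5 kcal/mol too low. How much trust does such a procedure earn over the whole set? The count yields a mean absolute error of 5.3 kcal/mol for the card's own estimate of the barrier in electronic energy (the median of the other members), each member left out in turn.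

Can you play the same game with the geometry of the saddle point? You can, bond by bond. The set shows a median C1-H4 length of 1.22 Å at the transition states of the class and a median C4-H4 length of 1.45 Å, and for the carbon-carbon contact a 10th-percentile C1-C4 length of 2.20 Å. For the new bond to hydrogen, the class card's estimate of 1.22 Å for C1-H4 at the transition state, made without this reaction, came out 0.02 Å too long. For the new carbon-carbon bond, the class card's estimate of 2.30 Å for C1-C4 at the transition state, made without this reaction, came out 0.01 Å too long. For the bond of methane that is given up, the class card's estimate of 1.45 Å for C4-H4 at the transition state, made without this reaction, came out 0.01 Å too short. The optimised saddle point of this reaction has lengths of 1.20 Å for C1-H4 and 2.29 Å for C1-C4 and 1.46 Å for C4-H4 at the transition state.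

How far have these bonds come at that point? For this you need one definition: by bond order is meant the Wiberg bond order in the IAO basis, at B3LYP-D3(BJ)/def2-SVP. On that scale, C1-H4 is further along than C1-C4 at the transition state, and at the transition state, C1-C4 is less advanced than C4-H4. As for its place along the path, the transition state is late.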